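I start from the drawing: `CN(C)C(=O)[CH:5]=[N+:1]=[N-:2].COC(=O)OC[C:6]#[CH:3]>>COC(=O)OC[C:6]1=[CH:3][C@@H:5](C(=O)N(C)C)[N:1]=[N:2]1`

C5 carries one hydrogen and the dimethylamide group, attached through its carbonyl carbon. C5 is bonded to N1, and N1 to the terminal N2. In the other molecule, C3 is the alkyne end and bears a hydrogen. C6 is its neighbour and carries the methylene that leads on to the carbonate group. Now I pair the ends. C5 meets C3, and N2 meets C6. Two bonds form: C5-C3 and N2-C6. The new ring has five atoms: C5, N1, N2, C6 and C3. C5-N1 drops to a single bond. C3-C6, a triple bond on the left, stands as a double bond on the right.

The step drawn here, read from left to right, is a 1,3-dipolar cycloaddition of a diazo compound to an alkyne.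

I have one saddle point to work with. It and the minima on both sides were optimised at B3LYP-D3(BJ)/def2-SVP, and every other level is a single point on those geometries. At the saddle point the reacting atoms form a ring of five atoms, and the carbonyl group on C5 is s-trans. What is still open? How far does the barrier differ from level to level? In which direction does each shift go? What do these levels give for the reaction energy?

I fix my reference now. Unless something else is named, barriers are counted from the separated molecules and given in electronic energy, in the gas phase, at B3LYP-D3(BJ)/def2-SVP.

I take the shifts one level at a time. The calculation says that, set against B3LYP-D3(BJ)/def2-SVP, B3LYP/def2-SVP//B3LYP-D3(BJ)/def2-SVP raises the barrier, counted from the separated molecules, by 8.3 kcal/mol; both barriers are in electronic energy in the gas phase. The next two levels share one functional and differ in basis set. Set against B3LYP-D3(BJ)/def2-SVP, M06-2X/6-311+G(d,p)//B3LYP-D3(BJ)/def2-SVP raises the barrier, counted from the separated molecules, by 4.8 kcal/mol; both barriers are in electronic energy in the gas phase. Set against B3LYP-D3(BJ)/def2-SVP, M06-2X/def2-TZVP//B3LYP-D3(BJ)/def2-SVP raises the barrier, counted from the separated molecules, by 6.9 kcal/mol; both barriers are in electronic energy in the gas phase. The last level brings a functional of its own. Set against B3LYP-D3(BJ)/def2-SVP, ωB97X-D/def2-SVP//B3LYP-D3(BJ)/def2-SVP raises the barrier, counted from the separated molecules, by 3.9 kcal/mol; both barriers are in electronic energy in the gas phase.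

Now I write down the barriers themselves, in the same order of levels. In the calculation, with the saddle point and the minima on both sides kept as optimised at B3LYP-D3(BJ)/def2-SVP, the barrier in electronic energy above the separated molecules in the gas phase comes to 11.9 kcal/mol at B3LYP-D3(BJ)/def2-SVP, 20.2 kcal/mol at B3LYP/def2-SVP, 16.7 kcal/mol at M06-2X/6-311+G(d,p), 18.8 kcal/mol at M06-2X/def2-TZVP and 15.8 kcal/mol at ωB97X-D/def2-SVP.

That leaves the far end of the path, the ring product against the two starting molecules. I begin at the level of the geometry, where the calculation arrives at a reaction energy of -52.3 kcal/mol at B3LYP-D3(BJ)/def2-SVP in the gas phase, in electronic energy, between the separate, relaxed molecules of the two sides. Next I note a reaction energy of -43.6 kcal/mol at B3LYP/def2-SVP//B3LYP-D3(BJ)/def2-SVP in the gas phase, in electronic energy, between the separate, relaxed molecules of the two sides. I move on to the pair that shares a functional. One of them gives a reaction energy of -50.6 kcal/mol at M06-2X/6-311+G(d,p)//B3LYP-D3(BJ)/def2-SVP in the gas phase, in electronic energy, between the separate, relaxed molecules of the two sides. The other gives a reaction energy of -47.7 kcal/mol at M06-2X/def2-TZVP//B3LYP-D3(BJ)/def2-SVP in the gas phase, in electronic energy, between the separate, relaxed molecules of the two sides. I close the list with a reaction energy of -57.8 kcal/mol at ωB97X-D/def2-SVP//B3LYP-D3(BJ)/def2-SVP in the gas phase, in electronic energy, between the separate, relaxed molecules of the two sides.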